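Let us begin with the bonds that have to be made and broken, and for that you need the drawing in front of you: `C[C@:2]1(c2cccc([N+](=O)[O-])c2)[CH2:8][C:7](=O)[O:9]1>>C[C:2](c1cccc([N+](=O)[O-])c1)=[O:9].O=[C:7]=[CH2:8]`. The step drawn here, read from left to right, is a [2+2] cycloreversion of a beta-lactone to a ketene and a carbonyl compound.

Go round the ring of the reactant with me. C2 is bonded to C8, C8 to C7, C7 to O9, and O9 back to C2, so these four atoms close a four-membered ring. C7 also carries a carbonyl oxygen outside that ring.

Which bonds have to break? Two of them: C8-C2 breaks and O9-C7 breaks. Look at where they stand, and you see that they share no atom. Cut both, and the ring comes apart into two fragments, one holding C2 and O9, the other holding C7 and C8.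

And what is made? No connection appears between atoms that were apart. The two ring bonds that survive change instead: C8-C7 rises to a double bond, and C2-O9 rises to a double bond. C2 and O9 leave as the carbonyl group of the ketone `CC(=O)c1cccc([N+](=O)[O-])c1`. C7 and C8 leave as the ketene `[CH2:8]=[C:7]=O`, where C7 has two double bonds, one to C8 and one to its own oxygen.

What does this step carry at its reacting atoms? C2 bears a methyl group and a phenyl ring, and that phenyl ring has a nitro group meta to C2. Both groups stay on C2 and become the two groups of the ketone. C2 is also a stereocentre in the reactant, with its configuration drawn; in the ketone the same atom is a carbonyl carbon, and the stereocentre is gone. What about C8? It is a methylene carbon, with two hydrogens and no other group, and it keeps those two hydrogens in the ketene. C7 has no substituent beyond its carbonyl oxygen, and O9 is a bare ring oxygen, bonded to C2 and C7 in the reactant and to C2 alone in the ketone.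

One molecule goes in, two come out, and the methyl group, the nitro group and the oxygen on C7 pass through with their connections unchanged.

Counted from the minimum at the reactant end of the path, the energies are electronic, at B3LYP-D3(BJ)/def2-SVP in the gas phase; how far a bond has come is measured by the share made of its change in Wiberg bond order from end to end of the path. The step has a barrier of 47.7 kcal/mol and a reaction energy of +20.2 kcal/mol. The saddle point has C8-C2 at 2.41 Å (bond order 0.29) and O9-C7 at 1.62 Å (bond order 0.59). On the mean the two breaking bonds have come 57% of their way at the saddle point; the 143 steps of its class computed alike show a median of 62%, eight of ten between 55% and 68%: this step lies inside that span. Halved at the median of their reaction energies, +25.4 kcal/mol, these steps show a median of 57% at the saddle points of the less uphill half and of 65% in the other half: in this class the bonds have come less far at the saddle points of the less uphill steps; this step is of the less uphill half. Beside two other classes computed alike, from the most downhill on, each with its median reaction energy and the median of how far the bonds have come at its saddle points: 67 steps of the kind an allylboration of an aldehyde: -36.4 kcal/mol, 38%; 162 steps of the kind a [3,3]-sigmatropic rearrangement of an allylic cyanate or thiocyanate to an isocyanate or isothiocyanate: -29.8 kcal/mol, 38%; this step's own class, 143 steps: +25.4 kcal/mol, 62%. On a next step of this step's class allow for 7 points to either side of the class's median: eight of ten or more of its steps lie within that; less far the less uphill that next step is.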